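Which bonds between the labelled atoms have to be made and broken in `COC(=O)[CH:4]=[N+:8]=[N-:2].COC[CH:1]=[CH2:7]>>COC[C@@H:1]1[C@@H:4](C(=O)OC)[N:8]=[N:2][CH2:7]1`? As drawn, from left to right, this step is a 1,3-dipolar cycloaddition of a diazo compound to an alkene. You have two bonds to make: C4-C1 and N2-C7. And the bonds to break? Here the drawn structures keep every atom joined to its old neighbours: C4-N8 drops to a single bond, C1-C7 drops to a single bond, and N8-N2 is drawn as a double bond on both sides of the arrow. What is the diazo compound? A chain of three atoms, C4, N8 and N2, with a group on its carbon end. C4 carries one hydrogen and a methyl ester group, attached through the carbonyl carbon of the ester. C4 is double-bonded to N8, N8 bears a formal plus charge, and N2, at the end of the chain, bears a formal minus charge. What is the alkene? Its two carbons are C1 and C7. C7 is a bare methylene end with two hydrogens. C1 carries one hydrogen and a methoxymethyl group, a methylene joined to an oxygen that bears a methyl group. Which end meets which? Read the labels: the diazo carbon C4 bonds to the substituted alkene carbon C1, and the terminal nitrogen N2 bonds to the methylene end C7. What is new in the product? A five-membered ring of C1, C4, N8, N2 and C7, with a nitrogen-nitrogen double bond in it and neither formal charge left. C4 now bears the ester group and one hydrogen, C1 the methoxymethyl group and one hydrogen, and C7 its two hydrogens. Counted from the separated molecules; in this class two molecules meet at the saddle point; all at B3LYP-D3(BJ)/def2-SVP in the gas phase, the geometries and harmonic frequencies too. Zero-point energy is what a molecule's vibrations keep at absolute zero; a barrier takes in its change from starting point to saddle point. The barrier goes from 12.6 kcal/mol in electronic energy to 14.3 kcal/mol with zero-point energy: by +1.7 kcal/mol. Over 641 counted reactions of the class: a median of +1.6 kcal/mol, +1.2 kcal/mol to +2.0 kcal/mol for four in five. Adding 1.6 kcal/mol to the electronic barrier of each of these reactions gave the one with zero-point energy to within 0.4 kcal/mol in at least four cases in five: the margin to keep. 12.6 kcal/mol plus 1.6 kcal/mol makes 14.2 kcal/mol; computed: 14.3 kcal/mol; the gap, 0.1 kcal/mol, lies inside the margin.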